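`O=[c:8]1[o:1][n:3][c:9]([CH2:6]CC(F)F)[o:7]1>>O=[C:8]=[O:1].FC(F)C[CH2:6][N:3]=[C:9]=[O:7]`

`CC(=O)C[CH2:6][c:9]1[n:3][o:1][c:8](=O)[o:7]1>>CC(=O)C[CH2:6][N:3]=[C:9]=[O:7].O=[C:8]=[O:1]`

One class holds both reactions shown: taken from left to right as drawn, either one is a loss of carbon dioxide from a dioxazolone to an isocyanate (the Lossen type).

Both reactions start from one molecule, a five-membered dioxazolone ring that carries a side chain. The ring runs C8, O1, N3, C9, O7 and back to C8; C8 also carries a carbonyl oxygen outside the ring, and C9 carries the chain through its methylene carbon C6. The right-hand side of each reaction holds two molecules: carbon dioxide, built from C8, O1 and that carbonyl oxygen, and an isocyanate, in which the chain stands on N3 and C9 links N3 to O7. C6-N3 forms. C6-C9, N3-O1 and C8-O7 break. C9-O7 rises to a double bond, and O1-C8 rises to a double bond. The one changed group stands at the end of the chain: a difluoromethyl group in the difluoromethyl member, an acetyl group, bonded through its carbonyl carbon, in the acetyl member. On the left-hand side, this group is bonded to an unlabelled methylene carbon, which is bonded to C6. On the right-hand side, the same link leads to C6, now bonded to N3. On each side the group stands neither on an atom whose bonds change nor next to one, but further off: one methylene carbon lies between it and C6.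

Reactants and products keep their gas-phase structures, and the solvent model is applied to these in a single-point calculation; neither the kind of energy nor the level changes: each number is an electronic reaction energy at B3LYP-D3(BJ)/def2-SVP; two reaction energies within 1.0 kcal/mol of each other are too close to call; otherwise the more negative one is named as the lower; a reaction energy is, for both members, the difference between the separate, relaxed molecules of the two sides, left-hand side subtracted from right-hand side.

The difluoromethyl member has a reaction energy of -39.0 kcal/mol in the gas phase, the acetyl member one of -38.7 kcal/mol; neither is named as the lower, since 0.3 kcal/mol is too close to call.

Taken in a conductor-like polarizable continuum model of acetonitrile, the reaction energy is -36.7 kcal/mol in the difluoromethyl member's case and -38.1 kcal/mol in the acetyl member's, so that the acetyl member lies 1.4 kcal/mol lower.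

On paper, the acetyl member's reaction forwards and the difluoromethyl member's backwards add up to an exchange, whose energy is the acetyl member's reaction energy less the difluoromethyl member's.

From the gas phase to the conductor-like model of acetonitrile, +2.3 kcal/mol is the shift of the difluoromethyl member's reaction energy and +0.6 kcal/mol that of the acetyl member's; with its sign, the difference is +0.3 kcal/mol before and -1.4 kcal/mol after the change, 1.7 kcal/mol apart.

For this class the count runs over 269 pairs, which draw on 190 reactions: the median shift of a reaction energy is 1.1 kcal/mol in size, the median change of a difference 0.2 kcal/mol; eight in ten differences change by 0.5 kcal/mol or less; of 104 pairs with a lower member in the gas phase, that member is still the lower in the conductor-like model of acetonitrile in 96, the other one in none, and the call is too close in 8; the pairs counted for the class include this pair.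

Looking ahead to the next pair of this class, carry the difference in the gas phase over unchanged; eight times out of ten the difference in the conductor-like model of acetonitrile lies within 0.5 kcal/mol of that; of the 104 ranked pairs the ranking survives in 96; a difference changes by 0.2 kcal/mol in the median, a reaction energy on its own shifts by 1.1 kcal/mol: at least twice as much; the 0.5 kcal/mol reflects how the differences scatter, not how accurate the continuum model is.

This pair: a change of 1.7 kcal/mol in the difference, outside the 0.5 kcal/mol that covers eight pairs in ten; and a ranking is possible in the conductor-like model of acetonitrile (the acetyl member lower) but not in the gas phase.

How often such an estimate holds was counted on some computed cases of the class; for further cases it may hold less often.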